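The forecaster reasoned from a five-membered ring with a sulfur atom carrying two oxygens. The step in question is `CC(C)[C:7]1=[CH:9][C@H:5](C)[S:4](=O)(=O)[CH2:1]1>>CC(C)[C:7](/[CH:9]=[CH:5]/C)=[CH2:1].O=[S:4]=O`. The step drawn here, read from left to right, is a cheletropic loss of sulfur dioxide from a 3-sulfolene to a diene.

In the reactant the double bond lies between C7 and C9, and S4 is bonded to C1 and C5, which closes the ring. C7 carries an isopropyl group, C5 carries a methyl group and one hydrogen, and C1 carries two hydrogens. Two bonds break, C5-S4 and C1-S4, and the sulfur departs with its two oxygens as sulfur dioxide. C5-C9 and C7-C1 each rise to a double bond, and C9-C7 drops to a single bond. The product side holds the diene `C=C(/C=C/C)C(C)C` and the small molecule `O=S=O`.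

The forecaster expected both carbon-sulfur bonds to break in one concerted motion. It pictured the electrons of each bond flowing into the ring to build the conjugated diene. It reasoned that the methyl group on C5 would stabilise partial radical or cationic character at that carbon, with C1 bearing only hydrogens. From that it expected C5-S4 to run ahead of C1-S4 and to be noticeably longer at the transition state. The saddle point should lie near the middle of the path, neither especially early nor late. The forecaster judged the carbon-sulfur bonds of the sulfone to be strong, and it concluded that breaking both at once would govern the height of the barrier. The isopropyl group on C7 should add only a little push toward ring opening.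

Now the calculation, beginning with the shape of the path. The path runs in one stage, through a saddle point with a single imaginary frequency of 264i cm-1.

Next come the two bonds that break. The optimised reactant has a C5-S4 distance of 1.85 Å at the reactant end of the path, and the saddle point has a C5-S4 distance of 2.45 Å at the transition state; the forecast of 2.50 Å for C5-S4 came out 0.05 Å too long, which counts as a hit. The other bond to sulfur starts from a C1-S4 distance of 1.83 Å at the reactant end of the path and stands at a C1-S4 distance of 2.15 Å at the transition state. The forecast of 2.30 Å for C1-S4 came out 0.15 Å too long, which counts as a hit.

For the extent of change in these bonds, by bond order is meant the Wiberg bond order in the IAO basis, by charge the IAO charge, at B3LYP-D3(BJ)/def2-SVP. The saddle point carries a bond order of 0.28 for C5-S4 at the transition state and a bond order of 0.45 for C1-S4. The three carbon-carbon bonds of the emerging diene show a bond order of 1.40 for C5-C9, a bond order of 1.29 for C7-C1 and a bond order of 1.47 for C9-C7. Measured against the two ends of the path, C5-S4 stands at 62% of its change in bond order, and C1-S4 stands at 45% of its change in bond order. The two breaking bonds have made 53% of their change in bond order on average. Within the motion across the saddle point, C5-S4 makes up 39% of the stretching of the two breaking bonds in the imaginary mode, and C1-S4 makes up 61% of the stretching of the two breaking bonds in the imaginary mode. On the place of the saddle point along the path, the blind forecast that the transition state would be central holds: the saddle point is central.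

That leaves the height of the step. Energies are given in electronic energy at ωB97M-V/def2-TZVP//B3LYP-D3(BJ)/def2-SVP in the gas phase, unless something else is named, and a barrier is counted from the minimum at the reactant end of the path. For the passage from the ring to the saddle point, the calculation arrives at a barrier in electronic energy above the minimum at the reactant end of the path at ωB97M-V/def2-TZVP//B3LYP-D3(BJ)/def2-SVP in the gas phase that comes to 33.3 kcal/mol. The blind forecast of 33.0 kcal/mol for the barrier in electronic energy above the minimum at the reactant end of the path at ωB97M-V/def2-TZVP//B3LYP-D3(BJ)/def2-SVP in the gas phase came out 0.3 kcal/mol too low, which counts as a hit.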